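The ring in which the bonds change, four reacting atoms at the saddle point, belongs to this reaction: `[H]/N=[C:6]1/C(=C)C[C:4]1=O.[CH2:3]=[CH2:1]>>[H]/N=[C:6]1/C(=C)C[C:4](=O)[CH2:1][CH2:3]1`. Sorted by what happens to the bonds, this step stands with steps that start from two molecules, from a public data set, recomputed at one level, in which likewise two carbon-carbon bonds form, a carbon-carbon bond breaks and a carbon-carbon double bond becomes a single bond. For the class it counts which bonds change and which of them share an atom, nothing else in the molecules; no member has more than 10 non-hydrogen atoms. One reactant is a four-membered carbon ring made up of C4, C6 and two unlabelled carbons. C4 is a carbonyl carbon, double-bonded to oxygen. C6 stands next to it in the ring and is double-bonded to a nitrogen that bears one hydrogen. The ring carbon on the other side of C6 carries a methylene group through a double bond outside the ring, and the remaining ring carbon, a methylene, links back to C4. The other reactant is ethene, with C1 double-bonded to C3 and two hydrogens on each carbon. C4-C6, the ring bond joining the carbonyl carbon to the carbon of the carbon-nitrogen double bond, breaks. C1-C4 forms, C3-C6 forms, and C1-C3 drops to a single bond. The product is a six-membered carbon ring in which the two former ethene carbons stand between C4 and C6. C4 now bears C1 in place of C6, C6 bears C3 in place of C4, and C1 and C3 are methylene groups joined to each other. One level throughout, B3LYP-D3(BJ)/def2-SVP, gas phase, geometries and harmonic frequencies included; in this class two molecules meet at the saddle point; each barrier is taken from the separated molecules. To the electronic barrier is added the change in zero-point energy, the energy that a molecule's vibrations keep even at absolute zero. This step's barrier goes from 47.8 kcal/mol in electronic energy to 49.0 kcal/mol with zero-point energy: by +1.2 kcal/mol. +0.9 kcal/mol is the median correction over 186 of the class's steps, and +0.1 kcal/mol to +1.5 kcal/mol holds four in five of them; the step told here lies inside that range. A margin of 0.8 kcal/mol around the electronic barrier plus 0.9 kcal/mol took in at least four in five of these steps: keep it for a further step. 47.8 kcal/mol plus 0.9 kcal/mol makes 48.7 kcal/mol; computed: 49.0 kcal/mol; the gap, 0.3 kcal/mol, lies inside the margin.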